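The groups on and next to the reacting atoms can be read from the drawing of the step: `C[N+:5](=[CH2:8])[N-:9]C(=O)C(F)(F)F.c1cc([C:4]#[CH:1])ccn1>>C[N:5]1[CH2:8][CH:1]=[C:4](c2ccncc2)[N:9]1C(=O)C(F)(F)F`. As drawn, from left to right, this step is a 1,3-dipolar cycloaddition of an azomethine imine to an alkyne. In the azomethine imine, N5 carries a methyl group and the formal plus charge, and it is double-bonded to C8, a methylene end with two hydrogens and no other substituent. Next to N5 stands N9, which has the formal minus charge and carries a trifluoroacetyl group through its carbonyl carbon. The three atoms C8, N5 and N9 form the unit that reacts with the alkyne. In the alkyne, C1 is the terminal carbon and has one hydrogen. The other alkyne carbon, C4, is bonded to a pyridine ring at the ring carbon opposite the ring nitrogen. The methylene end of the imine pairs with the terminal alkyne carbon, and the acylated nitrogen pairs with the carbon that bears the pyridine ring: C8-C1 forms and N9-C4 forms. C8-N5 drops to a single bond, and C1-C4 drops from a triple to a double bond. The product has a new five-membered ring with two adjacent nitrogens and one carbon-carbon double bond, and both formal charges are gone. Counted from the separated molecules: electronic energies, gas phase, geometries from B3LYP-D3(BJ)/def2-SVP throughout. This step's barrier reads 2.8 kcal/mol at B3LYP-D3(BJ)/def2-SVP and 7.8 kcal/mol at B3LYP-D3(BJ)/def2-TZVP, a move by +5.0 kcal/mol. The 54 steps of its class computed alike show +3.3 kcal/mol in the median for that change, eight of ten between +2.9 kcal/mol and +4.3 kcal/mol: this step lies over the upper end of that span. What to allow for on a next step of this class computed alike: 1.0 kcal/mol around the barrier at B3LYP-D3(BJ)/def2-SVP with the class's median added, as in eight of ten or more of these steps. Left as it stands, this step's 2.8 kcal/mol at B3LYP-D3(BJ)/def2-SVP lies 5.0 kcal/mol from its barrier at B3LYP-D3(BJ)/def2-TZVP; the sum with the median, 6.1 kcal/mol, is 1.7 kcal/mol off, outside the allowance. This step does not belong to the 54 steps counted.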